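The groups on and next to the reacting atoms can be read straight off `C[CH:1]=[O:5].[H]/N=[C:3](/C)[CH:9]=C>>[H]/N=[C:3](/C)[O:5][C@@H:1](C)[CH:9]=C`. In this step a carbon-carbon bond forms, a carbon-oxygen bond forms, a carbon-carbon bond breaks and a carbon-oxygen double bond becomes a single bond; the steps of its class, steps that start from two molecules, taken from a public data set and computed anew, all share this pattern of bonds between the same elements. The class takes in which changing bonds share an atom and leaves out all else in a structure; in size the members go up to 10 non-hydrogen atoms. One of the two molecules is acetaldehyde: its carbonyl carbon C1 carries a methyl group and one hydrogen and is double-bonded to O5. The other is an imine. Its carbon C3 is double-bonded to a nitrogen that carries one hydrogen, and C3 also carries a methyl group and C9. C9 is the inner carbon of a vinyl group, with one hydrogen of its own and a double bond to an unlabelled terminal methylene carbon. Neither molecule is drawn with a formal charge. Four bonds change. C9-C1 forms, and this puts the vinyl group on the aldehyde carbon. C3-C9 breaks, and this takes the same vinyl group off the imine carbon. C3-O5 forms, and C1-O5 drops to a single bond. At the saddle point the reacting atoms C1, O5, C3 and C9 form a ring of four atoms. In the product `[H]/N=[C:3](/C)[O:5][C@@H:1](C)[CH:9]=C`, O5 is a new link between C3 and C1. C3 now bears the methyl group, the nitrogen and O5. C1 bears its methyl group, one hydrogen, O5 and C9, and it is drawn as a stereocentre of one set configuration. The two barriers told here count from the separated molecules; in this class two molecules meet at the saddle point; all at B3LYP-D3(BJ)/def2-SVP, geometries and harmonic frequencies too, as ideal gases at 298.15 K and 1 atm each. Zero-point energy, thermal enthalpy and entropy all change on the way up; the first two changes, and minus the temperature times the third, make the electronic barrier a free energy of activation. The electronic barrier of this step, 74.2 kcal/mol, becomes 86.4 kcal/mol in free energy: the correction amounts to +12.2 kcal/mol. Taken alone the entropy term amounts to +13.3 kcal/mol; joining two freely moving molecules into one unit at the saddle point trades translation and rotation for vibration. Among 72 steps of this class the correction runs from +11.1 kcal/mol to +15.2 kcal/mol in four cases of five, with +13.2 kcal/mol as its median; the step told here lies inside that range. The rule to carry over: electronic barrier plus 13.2 kcal/mol gives the barrier in free energy, within 2.1 kcal/mol for at least four in five counted steps. On this step the rule predicts 87.4 kcal/mol, the calculation finds 86.4 kcal/mol, 1.0 kcal/mol away, inside the margin.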